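`CC(C)(C)[C@@H:9]([CH:3]=[CH2:8])[O:6][C:5](C(Cl)(Cl)Cl)=[NH:1]`

At the saddle point of this step, six reacting atoms, N1, C5, O6, C9, C3 and C8, form a ring, and the shape of that ring is a chair. All six belong to one molecule, `[CH2:8]=[CH:3][C@@H:9]([O:6][C:5](=[NH:1])C(Cl)(Cl)Cl)C(C)(C)C`. In this reactant, C9 carries the tert-butyl group, the oxygen O6 and a vinyl group, whose two carbons are C3 and C8. O6 is joined to C5, and C5 bears the trichloromethyl group and a double bond to the nitrogen N1, which holds one hydrogen. In the product, `CC(C)(C)/[CH:9]=[CH:3]/[CH2:8][NH:1][C:5](=[O:6])C(Cl)(Cl)Cl`, the tert-butyl group still stands on C9, and the trichloromethyl group still stands on C5. Reading the two structures against each other gives the list of changes. N1-C8 forms and O6-C9 breaks. C5-O6 rises to a double bond, and C9-C3 rises to a double bond. N1-C5 drops to a single bond, and C3-C8 drops to a single bond.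

As drawn, from left to right, this step is a [3,3]-sigmatropic rearrangement of an allylic imidate to an amide (the Overman type).

The saddle point and the minima on both sides were optimised at B3LYP-D3(BJ)/def2-SVP, and every other level named here is a single point on those geometries. How high is the barrier on the way through the ring of six atoms? What reaction energy separates the two sides? How far does each of these numbers differ from level to level?

Barriers are counted from the reactant at its lowest located minimum; unless something else is named they are given in electronic energy, in the gas phase, at B3LYP-D3(BJ)/def2-SVP. For the passage through the saddle point, the calculation gives a 27.7 kcal/mol barrier in electronic energy above the reactant at its lowest located minimum at B3LYP-D3(BJ)/def2-SVP in the gas phase. The step as a whole carries a reaction energy of -18.8 kcal/mol in electronic energy between the separate, relaxed molecules of the two sides at B3LYP-D3(BJ)/def2-SVP in the gas phase.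

The basis set comes first, with the same functional in place. One single point brings a 26.5 kcal/mol barrier in electronic energy above the reactant at its lowest located minimum at B3LYP-D3(BJ)/6-31G(d)//B3LYP-D3(BJ)/def2-SVP in the gas phase. For the two sides of the step, the same single point brings a reaction energy of -17.2 kcal/mol in electronic energy between the separate, relaxed molecules of the two sides at B3LYP-D3(BJ)/6-31G(d)//B3LYP-D3(BJ)/def2-SVP in the gas phase. Going from B3LYP-D3(BJ)/def2-SVP to B3LYP-D3(BJ)/6-31G(d)//B3LYP-D3(BJ)/def2-SVP, in electronic energy in the gas phase, lowers the barrier, counted from the reactant at its lowest located minimum, by 1.2 kcal/mol.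

A further basis set remains to be tried with that functional. Its single point yields a 26.7 kcal/mol barrier in electronic energy above the reactant at its lowest located minimum at B3LYP-D3(BJ)/def2-TZVP//B3LYP-D3(BJ)/def2-SVP in the gas phase. The two sides of the step then stand at a reaction energy of -17.8 kcal/mol in electronic energy between the separate, relaxed molecules of the two sides at B3LYP-D3(BJ)/def2-TZVP//B3LYP-D3(BJ)/def2-SVP in the gas phase. Going from B3LYP-D3(BJ)/def2-SVP to B3LYP-D3(BJ)/def2-TZVP//B3LYP-D3(BJ)/def2-SVP, in electronic energy in the gas phase, moves the barrier, counted from the reactant at its lowest located minimum, by 1.0 kcal/mol, which counts as about the same.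

The final single point changes both the functional and the basis set against the geometry's own level. What does it give for the same saddle point and the same minima? The answer for the passage through the ring is a 30.5 kcal/mol barrier in electronic energy above the reactant at its lowest located minimum at PBE0-D3(BJ)/def2-TZVP//B3LYP-D3(BJ)/def2-SVP in the gas phase. For the two sides of the step, the calculation arrives at a reaction energy of -19.1 kcal/mol in electronic energy between the separate, relaxed molecules of the two sides at PBE0-D3(BJ)/def2-TZVP//B3LYP-D3(BJ)/def2-SVP in the gas phase. Going from B3LYP-D3(BJ)/def2-SVP to PBE0-D3(BJ)/def2-TZVP//B3LYP-D3(BJ)/def2-SVP, in electronic energy in the gas phase, raises the barrier, counted from the reactant at its lowest located minimum, by 2.8 kcal/mol.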